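Notes to self on adding dihydrogen across a three-atom dipole. The forecaster could see the drawn structures, the list of bonds that change, the level and the medium. It saw no energy, no length and no bond order from the calculation.

The structures as drawn: partner A is `[CH2-:9]/[NH+:6]=[N:4]/O`, which bears N4, N6 and C9, and partner B is `[H][H]`, which bears Ha and Hb. In partner A the carbon C9 carries the formal negative charge, the middle nitrogen N6 carries the formal positive charge, and N4 bears the hydroxyl group. The whole step is `O/[N:4]=[NH+:6]/[CH2-:9].[H][H]>>O[NH:4][NH:6][CH3:9]`. C9-Ha forms, N4-Hb forms, and Ha-Hb breaks. The product `CNNO` has no formal charges and only single bonds. At the saddle point the reacting atoms form a ring of five atoms.

Now the forecast, retold briefly. The forecaster pictured dihydrogen lying across the two ends of the dipole, with the old bond giving way while the two new ones grow. The forecaster reasoned that dihydrogen should be a reluctant partner because its bond is strong and nonpolar, so the climb would not be cheap even against a basic carbanion end. The forecaster judged that the neutral product should lie well below the charge-separated starting point. From that release of energy it inferred that the saddle point would sit on the reactant side. On that footing the hydrogen-hydrogen bond was expected to be only moderately stretched. The nitrogen end was expected to be still clearly out from a normal bond length to hydrogen.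

On to the calculation, geometry before energy. The bond that has to go starts with Ha-Hb at 0.76 Å at the reactant end of the path. The optimised saddle point shows Ha-Hb at 0.95 Å at the transition state. The forecast of 0.97 Å for Ha-Hb was 0.02 Å too long, which counts as a hit.

The next distance to ask about is the one at nitrogen. In the same structure the calculation finds N4-Hb at 1.56 Å, and the path ends with N4-Hb at 1.02 Å at the product end of the path. For this contact, the blind forecast of 1.42 Å for N4-Hb at the transition state was 0.14 Å too short, which counts as a hit.

The carbon end goes down here for completeness. There the saddle point has C9-Ha at 1.63 Å. That this is a true saddle point is marked by a single imaginary frequency of 1063i cm-1.

How far have the bonds come? A word on conventions: the bond orders are of Wiberg's kind, in the IAO basis and the charges are IAO charges, at B3LYP-D3(BJ)/def2-SVP. By that count, C9-Ha has covered 38% of the way to its product bond order at the transition state, and N4-Hb has covered 39% of the way to its product bond order. For the bond being given up, Ha-Hb has covered 44% of the way to its product bond order. Averaged over the set, the three forming and breaking bonds have made 40% of their change in bond order on average. On where the saddle point sits along the path, the blind forecast that the transition state would be early does not hold: the transition state is central.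

The sequence is worth one line as well: along the path the bonds change in one stage.

Last, the height of the climb. Convention for energies: what follows is electronic energy at M06-2X/def2-TZVP on geometries from B3LYP-D3(BJ)/def2-SVP in the gas phase wherever nothing else is named, with each barrier counted from the separated molecules. The step comes out with a 19.1 kcal/mol barrier in electronic energy above the separated molecules at M06-2X/def2-TZVP//B3LYP-D3(BJ)/def2-SVP in the gas phase. The blind forecast of 21.0 kcal/mol for the barrier in electronic energy above the separated molecules at M06-2X/def2-TZVP//B3LYP-D3(BJ)/def2-SVP in the gas phase was 1.9 kcal/mol too high, which counts as a hit.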